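Two molecules meet in `Clc1ccccc1[C:9]#[N+:8][O-:1].O=C[C:5](Cl)=[CH2:4]>>O=C[C@@:5]1(Cl)[C:9](c2ccccc2Cl)=[N:8][O:1][CH2:4]1`, and the groups on their reacting atoms can be read off the drawing. In `[O-:1][N+:8]#[C:9]c1ccccc1Cl`, C9 carries an aromatic ring with a chlorine atom ortho to the point of attachment, and C9 is triply bonded to N8, which in turn bears O1. N8 has a formal positive charge and O1 a formal negative charge. In `[CH2:4]=[C:5](Cl)C=O`, C5 carries a chlorine atom and a formyl group, C4 is a methylene end, and the two carbons share a double bond. The step drawn here, read from left to right, is a 1,3-dipolar cycloaddition of a nitrile oxide to an alkene.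

The chain O1, N8, C9 reacts at its two ends, and the alkene reacts at C5 and C4. Two bonds form. C9-C5 joins the carbon of the nitrile oxide to the carbon that bears the chlorine atom and the formyl group. O1-C4 joins the oxygen of the nitrile oxide to the methylene end. C9-N8 drops to a double bond, and C5-C4 drops to a single bond. The bonds to the aromatic ring, to the two chlorine atoms and within the formyl group are absent from the list of those that change. At the transition state the reacting atoms form a ring of five atoms, and the carbonyl of the formyl group is s-trans to the reacting C5-C4 double bond. The product `O=C[C@:5]1(Cl)[CH2:4][O:1][N:8]=[C:9]1c1ccccc1Cl` carries no formal charges and holds a new five-membered ring of O1, N8, C9, C5 and C4. In that ring C5 is a stereocentre with one configuration drawn, bearing the chlorine atom and the formyl group, C9 bears the aromatic ring, and C4 is a methylene group bonded to O1.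

B3LYP-D3(BJ)/def2-SVP, gas phase, for energies, geometries and harmonic frequencies alike; in this class two molecules meet at the saddle point, and both barriers count from the separated molecules. Vibrations keep half a quantum each even at absolute zero: the zero-point energy; its change on the way to the saddle point goes into the barrier. The barrier goes from 6.1 kcal/mol in electronic energy to 6.9 kcal/mol with zero-point energy: by +0.8 kcal/mol. 1,460 reactions counted for the class: a median correction of +0.8 kcal/mol, four in five between +0.2 kcal/mol and +1.2 kcal/mol. A margin of 0.6 kcal/mol around the electronic barrier plus 0.8 kcal/mol took in at least four in five of these reactions: keep it for a further reaction. Here: 6.9 kcal/mol by the sum, 6.9 kcal/mol by the calculation: 0.0 kcal/mol apart, inside the margin.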